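Start with the drawing: `C1CC([C:3]2=[CH:8][CH2:9]O[CH2:4]2)C1`. The ring has five members, one of them oxygen. C4 and C9 are the two methylene carbons, each bonded to that oxygen. C4 sits next to C3, which carries the cyclobutyl group; C9 sits next to C8, which carries a hydrogen and nothing else. H4 is on C4 and H9 is on C9, and the ring double bond is C3-C8.

The step drawn here, read from left to right, is a loss of dihydrogen from a five-membered ring (a 1,4-elimination across the ring).

Bookkeeping for the hydrogens: H4-C4 breaks, C9-H9 breaks, and H4-H9 forms. Inside the ring, C4-C3 rises to a double bond, C8-C9 rises to a double bond, and C3-C8 drops to a single bond. The products are `[cH:9]1[cH:8][c:3](C2CCC2)[cH:4]o1`, with the cyclobutyl group still on C3, and `[H][H]`.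

The saddle point and the minima on both sides were optimised at B3LYP-D3(BJ)/def2-SVP, in gas phase. Every other level below is a single point on those structures. Open questions for later me: how high is the saddle point, how large is the reaction energy, and how far does each number differ from level to level?

Barriers are counted from the reactant at its lowest located minimum; unless something else is named they are given in electronic energy, in the gas phase, at B3LYP-D3(BJ)/def2-SVP. For this step the calculation gives a barrier of 51.5 kcal/mol in electronic energy above the reactant at its lowest located minimum at B3LYP-D3(BJ)/def2-SVP in the gas phase. Next to it stands a 13.4 kcal/mol reaction energy in electronic energy between the separate, relaxed molecules of the two sides at B3LYP-D3(BJ)/def2-SVP in the gas phase.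

Now the other basis sets, one at a time. The first single point gives a barrier of 54.7 kcal/mol in electronic energy above the reactant at its lowest located minimum at B3LYP-D3(BJ)/6-31G(d)//B3LYP-D3(BJ)/def2-SVP in the gas phase. Its partner number is a 15.0 kcal/mol reaction energy in electronic energy between the separate, relaxed molecules of the two sides at B3LYP-D3(BJ)/6-31G(d)//B3LYP-D3(BJ)/def2-SVP in the gas phase. In electronic energy in the gas phase, the change from B3LYP-D3(BJ)/def2-SVP to B3LYP-D3(BJ)/6-31G(d)//B3LYP-D3(BJ)/def2-SVP raises the barrier, counted from the reactant at its lowest located minimum, by 3.2 kcal/mol.

Another basis set, same functional: the calculation has a barrier of 53.3 kcal/mol in electronic energy above the reactant at its lowest located minimum at B3LYP-D3(BJ)/def2-TZVP//B3LYP-D3(BJ)/def2-SVP in the gas phase. With it comes a 13.1 kcal/mol reaction energy in electronic energy between the separate, relaxed molecules of the two sides at B3LYP-D3(BJ)/def2-TZVP//B3LYP-D3(BJ)/def2-SVP in the gas phase. In electronic energy in the gas phase, the change from B3LYP-D3(BJ)/def2-SVP to B3LYP-D3(BJ)/def2-TZVP//B3LYP-D3(BJ)/def2-SVP raises the barrier, counted from the reactant at its lowest located minimum, by 1.8 kcal/mol.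

Last, a different functional on that basis set. Here the step has a barrier of 54.6 kcal/mol in electronic energy above the reactant at its lowest located minimum at ωB97M-V/def2-TZVP//B3LYP-D3(BJ)/def2-SVP in the gas phase. Beside it stands a 15.0 kcal/mol reaction energy in electronic energy between the separate, relaxed molecules of the two sides at ωB97M-V/def2-TZVP//B3LYP-D3(BJ)/def2-SVP in the gas phase. In electronic energy in the gas phase, the change from B3LYP-D3(BJ)/def2-SVP to ωB97M-V/def2-TZVP//B3LYP-D3(BJ)/def2-SVP raises the barrier, counted from the reactant at its lowest located minimum, by 3.0 kcal/mol.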